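`N/[CH:2]=[CH:9]\O[C:6](=O)[CH3:8]`

Two neighbouring carbons, C2 and C9, share the double bond of `N/[CH:2]=[CH:9]\O[C:6](=O)[CH3:8]>>N[C@H:2]([C@@H:9]1O[C:6]1=O)[CH3:8]`: C2 carries an amino group and a hydrogen, and C9 carries a hydrogen and the oxygen of an acetate ester. That oxygen is bonded to C6, the carbonyl carbon of the ester, and C6 in turn bears the methyl carbon C8. The steps of its class are taken from two public data sets and computed anew: those in which the same pattern of bonds between the same elements forms, breaks and changes in order. The reactant is an enol ester of acetic acid with an amino group on the other carbon of its double bond. In this molecule C6 and C2 are three bonds apart, by way of the ester oxygen and C9, while C6 and C9 are two bonds apart, by way of that oxygen alone. Between these atoms two bonds form and one breaks, and a fourth changes its order. C8-C6 breaks, so the methyl group is lost from the carbonyl carbon. C8-C2 forms, and the methyl group is attached to C2 instead. C9-C2 drops to a single bond. C6-C9 is the other new bond. At the saddle point the reacting atoms C2, C9, C6 and C8 form a ring of four atoms. New in the product is a three-membered ring of C9, the ester oxygen and C6, in which C6 keeps its carbonyl oxygen. Outside that ring, C2 now bears the amino group, a hydrogen and the methyl group. Both C2 and C9 are stereocentres as the product is drawn. The methyl group keeps its three hydrogens, and no bond to hydrogen or to nitrogen is among those that change. The geometries come from B3LYP-D3(BJ)/def2-SVP; the barriers, electronic energies in the gas phase, count from the minimum at the reactant end of the path. The barrier of this step: 96.7 kcal/mol at B3LYP/def2-SVP; 95.5 kcal/mol at B3LYP-D3(BJ)/def2-SVP; the move, -1.2 kcal/mol. That move has a median of -0.5 kcal/mol in its class (256 steps computed alike) and runs from -1.8 kcal/mol to +0.2 kcal/mol in eight of ten: this step lies inside that span. The class's median move, -0.5 kcal/mol, is small: what counts on a next step of this class computed alike is the allowance: the barrier at B3LYP/def2-SVP with the median added came within 1.3 kcal/mol of the barrier at B3LYP-D3(BJ)/def2-SVP in eight of ten or more of these steps. On this step itself 96.7 kcal/mol with the median added gives 96.2 kcal/mol, 0.7 kcal/mol from the 95.5 kcal/mol at B3LYP-D3(BJ)/def2-SVP: within that allowance; without the median added the miss is 1.2 kcal/mol; this step is itself among the 256 steps counted.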